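In `[CH3:1][OH:3].Cc1ccc(/[CH:6]=[N:8]/C)cc1>>[CH2:1]=[O:3].Cc1ccc([CH2:6][NH:8]C)cc1`, the bonds to be made are H1-C6 and H3-N8, and the bonds to be broken are H1-C1 and O3-H3. The step drawn here, read from left to right, is an uncatalysed transfer of two hydrogens from an alcohol to an imine. The alcohol is methanol, `[CH3:1][OH:3]`: C1 carries three hydrogens, H1 among them, and the oxygen O3 carries H3. The imine, `C/[N:8]=[CH:6]/c1ccc(C)cc1`, has a benzene ring with a methyl group para to the carbon C6; C6 carries one hydrogen and is doubly bonded to N8, and N8 carries a methyl group and no hydrogen. On the product side, the alcohol has become formaldehyde, `[CH2:1]=[O:3]`, in which C1 carries two hydrogens and C1-O3 rises to a double bond. The imine has become a secondary amine, `C[NH:8][CH2:6]c1ccc(C)cc1`, in which C6-N8 drops to a single bond. C6 there is a methylene carbon between the ring and N8, with H1 as one of its two hydrogens. N8 carries the former H3, its methyl group and C6. The two hydrogens leave adjacent atoms of the alcohol, C1 and O3, and arrive at adjacent atoms of the imine, C6 and N8. The energies are electronic, in the gas phase; the two levels differ in how the energy is computed, not in the structures: the geometries are those of B3LYP-D3(BJ)/def2-SVP; a reaction energy is the difference between the separate, relaxed molecules of the two sides. From B3LYP-D3(BJ)/def2-SVP to B3LYP-D3(BJ)/def2-TZVP this step's reaction energy goes from 3.5 kcal/mol to 5.8 kcal/mol: a shift of +2.3 kcal/mol. Over 168 counted steps of this class, the shift has its median at +2.1 kcal/mol; +1.2 kcal/mol to +3.2 kcal/mol holds eight of ten; among those counted, this step lies inside that span. Given a further step of the class, its reaction energy at B3LYP-D3(BJ)/def2-SVP plus 2.1 kcal/mol stands for the one at B3LYP-D3(BJ)/def2-TZVP, allowing 1.1 kcal/mol, that span's farthest reach from its median; the margin tells how well the one level can stand in for the other in this class, not how accurate either is. For this step the rule yields 3.5 kcal/mol plus 2.1 kcal/mol, that is 5.6 kcal/mol, against 5.8 kcal/mol at B3LYP-D3(BJ)/def2-TZVP, 0.2 kcal/mol away, inside the margin.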